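Student: How far does the barrier of this fragmentation depend on the level at which it is evaluated?

Tutor: Start with the structures as drawn. The reactant `N#C[C@@H:5]([NH2:7])[CH2:2]CO` has a carbon, C5, that carries four different things: a cyano group, the amino nitrogen N7, the hydrogen H5, and the methylene carbon C2. C2 in turn is the near end of a two-carbon chain that finishes in a hydroxyl group. Now look at the products, `OC[CH3:2]` and `[N-]=C=[C+:5][NH2:7]`. The chain leaves as ethanol, and it takes H5 with it. Reading the bonds one by one: C5-C2 breaks, C5-H5 breaks, and C2-H5 forms. C5 is left with two neighbours only, the cyano carbon and N7, and is drawn with a positive formal charge, while the far nitrogen of the former cyano group is drawn with a negative one. At the saddle point the atoms C5, H5 and C2 make up a three-membered ring of reacting atoms, with N7 attached to C5 outside that ring.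

Two questions are open. How high is the barrier for handing H5 across from C5 to its own neighbour C2 while the two carbons part? And what do the other levels give on the same set of optimised structures?

An energy needs its convention stated beforehand: the level is B3LYP-D3(BJ)/def2-SVP in the gas phase and the energies are given in electronic energy, unless something else is named; a barrier is counted from the minimum at the reactant end of the path.

For the barrier itself, with the saddle point and the minima on both sides kept as optimised at B3LYP-D3(BJ)/def2-SVP, the barrier in electronic energy above the minimum at the reactant end of the path in the gas phase comes to 69.3 kcal/mol at B3LYP-D3(BJ)/def2-SVP, 69.0 kcal/mol at B3LYP/def2-SVP and 77.5 kcal/mol at M06-2X/def2-TZVP.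

Take the dispersion-free relative of the geometry's own level next: going from B3LYP-D3(BJ)/def2-SVP to B3LYP/def2-SVP//B3LYP-D3(BJ)/def2-SVP, in electronic energy in the gas phase, moves the barrier, counted from the minimum at the reactant end of the path, by 0.3 kcal/mol, which counts as about the same.

For this level the two ends of the path are separated by a 42.8 kcal/mol reaction energy in electronic energy between the minima at the two ends of the path at B3LYP/def2-SVP//B3LYP-D3(BJ)/def2-SVP in the gas phase, beside a 45.1 kcal/mol reaction energy in electronic energy between the minima at the two ends of the path at B3LYP-D3(BJ)/def2-SVP in the gas phase.

Then comes the remaining level, where going from B3LYP-D3(BJ)/def2-SVP to M06-2X/def2-TZVP//B3LYP-D3(BJ)/def2-SVP, in electronic energy in the gas phase, raises the barrier, counted from the minimum at the reactant end of the path, by 8.2 kcal/mol.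

Its single points on the two minima yield a 49.1 kcal/mol reaction energy in electronic energy between the minima at the two ends of the path at M06-2X/def2-TZVP//B3LYP-D3(BJ)/def2-SVP in the gas phase.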